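`CCOC(=O)c1ccc([C:7]2=[CH:1][C:2](=[O:10])[C:4](=[O:8])[O:3]2)cc1`

O3-C4 and C4-C2 are the bonds to find in this reaction: `CCOC(=O)c1ccc([C:7]2=[CH:1][C:2](=[O:10])[C:4](=[O:8])[O:3]2)cc1>>CCOC(=O)c1ccc([C:7]([CH:1]=[C:2]=[O:10])=[O:3])cc1.[C-:4]#[O+:8]`. The step drawn here, read from left to right, is a loss of carbon monoxide from a furan-2,3-dione to an alpha-oxoketene.

The reactant `CCOC(=O)c1ccc([C:7]2=[CH:1][C:2](=[O:10])[C:4](=[O:8])[O:3]2)cc1` is one molecule with a five-membered ring made of C7, C1, C2, C4 and O3. Going round that ring, O3 is the ring oxygen, bonded to C4 and to C7. C4 carries O8 as a carbonyl oxygen, and with O3 beside it this part of the ring is a cyclic ester. C2 is bonded to C4 and carries O10 as a ketone oxygen, which puts two carbonyl carbons side by side. C1 bears the one hydrogen on the ring and has a double bond to C7. C7 bears the aryl group, a benzene ring with an ethyl ester group at the position opposite C7. Neither the benzene ring nor that ester group has a bond on the list of changes.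

Both ring bonds to C4 have to go: O3-C4 breaks and C4-C2 breaks. This cuts C4 and O8 out of the ring as one unit, and they leave as carbon monoxide, `[C-:4]#[O+:8]`, where C4-O8 rises to a triple bond. The ring is now open. O3-C7 rises to a double bond, C1-C7 drops to a single bond, and C2-C1 rises to a double bond. O10 is drawn double-bonded to C2 on both sides of the arrow. In the open-chain product `CCOC(=O)c1ccc([C:7](=[O:3])[CH:1]=[C:2]=[O:10])cc1`, C7 is a ketone carbon bearing the aryl group, C1 keeps its hydrogen, and C2 is the central carbon of the ketene unit, with double bonds to C1 and to O10.

In this class one molecule passes through the saddle point; level, geometries and harmonic frequencies: B3LYP-D3(BJ)/def2-SVP; an ideal gas, 298.15 K, 1 atm; barriers count from the reactant at its lowest located minimum. A Gibbs free energy of activation adds to the electronic barrier the changes in zero-point energy, thermal enthalpy and, times minus the temperature, entropy. This reaction's barrier: 28.4 kcal/mol in electronic energy, 24.1 kcal/mol in free energy; the correction is -4.3 kcal/mol. The entropy term alone comes to -2.3 kcal/mol: a single molecule keeps its translation and nearly all its rotation on the way to the saddle point. In the 313 reactions counted for this class the median correction is -4.0 kcal/mol, four in five from -4.5 kcal/mol to -3.2 kcal/mol; here it lies inside that range. A margin of 0.8 kcal/mol around the electronic barrier less 4.0 kcal/mol took in at least four in five of these reactions: keep it for a further reaction. 28.4 kcal/mol less 4.0 kcal/mol leaves 24.4 kcal/mol; computed: 24.1 kcal/mol; the gap, 0.3 kcal/mol, lies inside the margin.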